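`[CH:8]#[CH:9].C[S:5][OH:7]>>C[S@:5]([CH:9]=[CH2:8])=[O:7]`

`[CH:8]#[CH:9].COC(=O)c1ccc([S:5][OH:7])cc1>>COC(=O)c1ccc([S@:5]([CH:9]=[CH2:8])=[O:7])cc1`

Taken from left to right as drawn, the one reaction is a syn addition of a sulfenic acid to an alkyne over five centres, giving the vinyl sulfoxide and so is the other.

The single change between the two structures is the group on S5: a methyl group in the methyl member, a 4-(methoxycarbonyl)phenyl group in the 4-(methoxycarbonyl)phenyl member. In both members the left-hand side has two molecules: the alkyne, with its carbons C8 and C9, and the sulfenic acid, in which S5 is joined to O7 and O7 carries H7. The right-hand side has one molecule, the vinyl sulfoxide. Two bonds are new there, C8-H7 and C9-S5, and O7-H7 is gone. C8-C9, a triple bond on the left, is a double bond on the right, and the sulfur-oxygen bond, single on the left, is drawn double on the right. The changed group stands directly on S5, an atom whose bonds change, on both sides of each reaction. In the methyl member the group's one carbon is bonded to S5. In the 4-(methoxycarbonyl)phenyl member a ring carbon is bonded to S5, and the ester group stands at the opposite ring position, with the ring between it and S5.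

The reaction energies compared come from the single level B3LYP-D3(BJ)/def2-SVP, for the gas phase; lower means further towards the negative; at 1.0 kcal/mol or less apart, two reaction energies are too close to call; both reaction energies are defined alike: the difference between the separate, relaxed molecules of the two sides, with the left-hand side subtracted; structures are not part of the comparison: reactants and products are those of B3LYP-D3(BJ)/def2-SVP, and so are the harmonic frequencies; a molecule's zero-point-corrected energy takes in, beside the electronic energy, the energy that its harmonic vibrations keep at absolute zero.

In electronic energy, -27.7 kcal/mol is computed as the reaction energy of the methyl member, -25.2 kcal/mol as that of the 4-(methoxycarbonyl)phenyl member; the methyl member's reaction energy is the lower of the two, by 2.5 kcal/mol.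

In the zero-point-corrected energy the reaction energy of the methyl member is -24.5 kcal/mol and that of the 4-(methoxycarbonyl)phenyl member -22.2 kcal/mol; the methyl member's reaction energy is the lower of the two, by 2.3 kcal/mol.

Run the 4-(methoxycarbonyl)phenyl member's reaction forwards and the methyl member's backwards, on paper: the energy of that exchange is the 4-(methoxycarbonyl)phenyl member's reaction energy less the methyl member's.

Between electronic energy and the zero-point-corrected energy the shifts in reaction energy are +3.2 kcal/mol for the methyl member, +3.0 kcal/mol for the 4-(methoxycarbonyl)phenyl member; the difference between the two changes by 0.2 kcal/mol, from +2.5 kcal/mol to +2.3 kcal/mol.

For 217 pairs from 172 reactions of the class, the median shift of a reaction energy is 2.9 kcal/mol in size, the median change of a difference 0.1 kcal/mol; eight in ten differences change by 0.2 kcal/mol or less; of 144 pairs with a lower member in electronic energy, that member is still the lower in the zero-point-corrected energy in 143, the other one in none, and the call is too close in 1; this pair was itself counted.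

Looking ahead to the next pair of this class, the difference in electronic energy is kept as the estimate in the zero-point-corrected energy, with 0.2 kcal/mol either way covering eight cases out of ten; the ranking is kept in 143 of 144 ranked pairs; one reaction energy alone shifts by 2.9 kcal/mol in the median, at least double the 0.1 kcal/mol of a difference; the accuracy of the harmonic treatment is not what these counts test.

This pair's own difference changes by 0.2 kcal/mol between the two settings, within the rule's 0.2 kcal/mol; the methyl member stays the lower member, in electronic energy and in the zero-point-corrected energy.

How often such an estimate holds was counted on some computed cases of the class; for further cases it may hold less often.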